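`[Rh+2:2]<-1<-2<-3<-4(<-[n:5]5c(c(nc6c5cc(cc6)NCC#C)C)-c5[cH:6]c6ccccc6cc5)([O:4]C(C(C)(C)C)=[O:3])<-[cH]5[cH-]4[cH]1[cH]2[cH]35`

How high is the barrier when the naphthyl ring of this quinoxaline complex gives up H6 at rhodium? The step is drawn here: `[Rh+2:2]<-1<-2<-3<-4(<-[n:5]5c(c(nc6c5cc(cc6)NCC#C)C)-c5[cH:6]c6ccccc6cc5)([O:4]C(C(C)(C)C)=[O:3])<-[cH]5[cH-]4[cH]1[cH]2[cH]35>>[Rh+2:2]1<-2<-3<-4<-5(<-[n:5]6c7c(ccc(NCC#C)c7)nc(c6-c6[c:6]1c1c(cccc1)cc6)C)(<-[O:4]=C(C(C)(C)C)[OH:3])<-[cH]1[cH]5[cH-]4[cH]2[cH]13` OrbMol v2 (a neural network potential) gave both geometries and energies. At the start Rh2 holds cyclopentadienyl and pivalate. N5 of the quinoxaline ring also holds to Rh2, the carboxylate sits on the metal through O4, and O3 stays off the metal. At the start C6 is within reach of Rh2, a contact that is not drawn. By the drawing, Rh2-C6 and H6-O3 form, and C6-H6 breaks. What happens here is a carbon-hydrogen cleavage at rhodium in which a bound carboxylate takes the hydrogen. The new bond to C6 completes a five-membered ring through N5, and the moving hydrogen travels inside a six-membered array of Rh2, C6, H6, O3, the carboxyl carbon and O4.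

A blind forecast, made from the structures, the kind of step and a remark on the starting form, with no number in hand, began from the metal. The forecaster took the centre for a cationic half-sandwich rhodium and judged that the contact between C6 and Rh2 had already paid much of the cost of bringing the arene to the metal, which pointed to a modest barrier. The electrophilic metal seemed to acidify the C6-H6 bond, the pivalate looked like a strong internal base in the gas phase, where nothing screened its charge, and the bare cyclopentadienyl ring, less donating than a permethylated one, seemed to help further. Some strain was foreseen from twisting the naphthyl ring into the plane of the five-membered metallacycle, while the tert-butyl group, set away from the reacting array, was thought to matter little. The forecaster then weighed the strong Rh2-C6 bond and the chelate against the loss of the basic carboxylate and called the step moderately downhill. The saddle point was pictured as early to central, with Rh2-C6 nearly formed, C6-H6 stretched and the proton roughly midway towards O3.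

The calculation then gave its answer. OrbMol v2 approximates ωB97M-V/def2-TZVPD, and a small network taught at this level on like steps corrected its electronic energies. The whole is a singly charged cation, taken without a counterion, and zero-point energy is not part of the electronic energies, and a hydrogen moves in this step. Gas-phase electronic energy is meant, counted from the starting form. The step costs a 6.6 kcal/mol barrier. The barrier belongs to a single starting conformer. The barrier starts from the form with one free carboxylate arm, not from the chelate. For the barrier the guess stood at 9.0 kcal/mol, 2.4 kcal/mol too high. Counted from the start, the final form is 9.6 kcal/mol lower, which leaves 16.2 kcal/mol for the reverse step. The guess for the end minus the start, -6.0 kcal/mol, turned out 3.6 kcal/mol too high. Rh2-C6 runs from 2.45 Å through 2.17 Å at the top of the barrier to 2.02 Å. The guess for Rh2-C6 in the transition structure, 2.20 Å, came out 0.03 Å too long. C6-H6 moves from 1.09 Å in the starting form to 1.29 Å at the top of the barrier, and the angle C6-H6-O3 is 170° at the top of the barrier. For C6-H6 at the saddle the guess was 1.32 Å, 0.03 Å too long. H6-O3 is 1.36 Å at the top of the barrier and 0.98 Å in the final form. The final form holds the acid on Rh2 through O4, with the former H6 on O3 and the aryl carbon C6 on the metal. Rh2-O4 runs from 2.03 Å in the starting form to 2.07 Å at the top of the barrier and to 2.13 Å in the final form. The angle N5-Rh2-C6 moves from 77° at the top of the barrier to 78° in the final form.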